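`CC(C)(c1cccc(Cl)c1)[C:9]#[CH:3].C[S:7][OH:2]>>CC(C)(c1cccc(Cl)c1)[C:9](=[CH2:3])[S@@:7](C)=[O:2]`

`CC(C)(C1CCC1)[C:9]#[CH:3].C[S:7][OH:2]>>CC(C)(C1CCC1)[C:9](=[CH2:3])[S@:7](C)=[O:2]`

The pair shown is made of two reactions of a single class: each time, from left to right as drawn, a syn addition of a sulfenic acid to an alkyne over five centres, giving the vinyl sulfoxide.

The 3-chlorophenyl member and the cyclobutyl member start from one and the same sulfenic acid, in which S7 bears a methyl group and O2, and O2 bears H2. The second molecule on the left-hand side of each reaction is a terminal alkyne. Its triple bond is C3-C9: C3 is the alkyne end and carries a hydrogen atom, and C9 is bonded to a carbon atom that bears two methyl groups. On the right-hand side of each reaction stands one molecule, the vinyl sulfoxide. The changes are the same in the two members. C3-H2 and C9-S7 are new bonds on the right-hand side, and O2-H2 is gone. C3 now carries two hydrogen atoms, and S7 is bonded to C9. C3-C9 is a double bond on the right-hand side, and the sulfur-oxygen bond, drawn single on the left-hand side, is drawn double there. The one group that differs between the members is the substituent on the carbon atom that bears the two methyl groups. That carbon atom is next to C9, so the group stands one atom removed from C9, on both sides of each reaction. In the 3-chlorophenyl member the group is a benzene ring with its chlorine atom meta to the point of attachment. In the cyclobutyl member it is a saturated ring of four carbon atoms.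

A difference of 1.0 kcal/mol or less is too close to call; above that, the lower reaction energy is the more negative or less positive one; reactants and products keep the structures optimised at B3LYP-D3(BJ)/def2-SVP, at whichever level their energy is computed; right-hand side less left-hand side, taken between the separate, relaxed molecules of the two sides: that is either member's reaction energy; neither the kind of energy nor the medium changes: each number is an electronic reaction energy in the gas phase.

At B3LYP-D3(BJ)/def2-SVP the 3-chlorophenyl member shows a reaction energy of -27.6 kcal/mol, the cyclobutyl member one of -23.7 kcal/mol; the 3-chlorophenyl member's reaction energy is the lower of the two, by 3.9 kcal/mol.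

The reaction energies at B3LYP-D3(BJ)/def2-TZVP are -32.4 kcal/mol (the 3-chlorophenyl member) and -28.2 kcal/mol (the cyclobutyl member): a difference of 4.2 kcal/mol, and the 3-chlorophenyl member lies lower.

The cyclobutyl member's reaction energy less the 3-chlorophenyl member's equals the energy of an exchange on paper, in which the cyclobutyl member's reaction runs forwards and the 3-chlorophenyl member's backwards.

The 3-chlorophenyl member's reaction energy shifts by -4.8 kcal/mol between B3LYP-D3(BJ)/def2-SVP and B3LYP-D3(BJ)/def2-TZVP; the cyclobutyl member's shifts by -4.5 kcal/mol: the difference goes from +3.9 kcal/mol to +4.2 kcal/mol, a change of 0.3 kcal/mol.

Within the class (279 counted pairs from 200 reactions), a pair's difference changes by a median of 0.5 kcal/mol, against 5.9 kcal/mol for a reaction energy alone, both as sizes; in eight pairs out of ten the change is 1.2 kcal/mol or less; of 191 pairs with a lower member at B3LYP-D3(BJ)/def2-SVP, that member is still the lower at B3LYP-D3(BJ)/def2-TZVP in 155, the other one in none, and the call is too close in 36; this pair is one of the pairs counted for the class.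

If a further pair from the class is to be judged, the difference at B3LYP-D3(BJ)/def2-SVP is kept as the estimate at B3LYP-D3(BJ)/def2-TZVP, with 1.2 kcal/mol either way covering eight cases out of ten; in 155 of the 191 ranked pairs the lower member stays the same; for a single reaction energy the median shift is 5.9 kcal/mol: at least twice a difference's 0.5 kcal/mol; whether either level is right in itself, these counts do not say.

Carried over unchanged, this pair's difference would be off by 0.3 kcal/mol, within the 1.2 kcal/mol allowed; the 3-chlorophenyl member stays the lower member, at B3LYP-D3(BJ)/def2-SVP and at B3LYP-D3(BJ)/def2-TZVP.

How often such an estimate holds was counted on some computed cases of the class; for further cases it may hold less often.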